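`O=[N+]([O-])c1cccc(S[C:8]([O:4][CH2:1][CH:7]=[CH2:2])=[S:3])c1`

The bond to make is S3-C2 and the bond to break is O4-C1, in `O=[N+]([O-])c1cccc(S[C:8]([O:4][CH2:1][CH:7]=[CH2:2])=[S:3])c1>>O=[N+]([O-])c1cccc(S[C:8](=[O:4])[S:3][CH2:2][CH:7]=[CH2:1])c1`. As drawn, from left to right, this step is a concerted [3,3] rearrangement of an O-allylic thiono compound to the S-allylic thiolo compound. The reactant, `[CH2:2]=[CH:7][CH2:1][O:4][C:8](=[S:3])Sc1cccc([N+](=O)[O-])c1`, is built round C8, a carbon with three neighbours: S3 by a double bond, O4 by a single bond, and an unlabelled sulfur atom by a single bond. That unlabelled sulfur links C8 to a benzene ring, and the ring carries a nitro group meta to the sulfur. O4 holds the allyl chain, which runs from C1 through C7 to C2, with the double bond of the chain between C7 and C2. C1 and C2 each bear two hydrogens, and C7 bears one. S3 and C2 share no bond in the reactant; they are linked through C8, O4, C1 and C7. At the saddle point these six reacting atoms form a ring, chair in shape. Besides the two bonds named at the start, four others change in the same step: C8-O4 rises to a double bond, S3-C8 drops to a single bond, C1-C7 rises to a double bond, and C7-C2 drops to a single bond. In the product, `[CH2:1]=[CH:7][CH2:2][S:3][C:8](=[O:4])Sc1cccc([N+](=O)[O-])c1`, C8 is a carbonyl carbon between two sulfur atoms, and the allyl chain is attached to S3 through C2, with C1 as its terminal methylene. B3LYP-D3(BJ)/def2-SVP for energies, geometries and harmonic frequencies alike, an ideal gas at 298.15 K and 1 atm; in this class one molecule passes through the saddle point, and barriers count from the reactant at its lowest located minimum. A free energy of activation holds more than the electronic barrier: the changes in zero-point energy and thermal enthalpy, and the entropy change times minus the temperature. -0.9 kcal/mol: that is the correction of this step, whose barrier is 24.1 kcal/mol in electronic energy and 23.2 kcal/mol in free energy. 236 steps of the class are counted: their median correction is -0.9 kcal/mol, and four of five run from -1.6 kcal/mol to -0.1 kcal/mol; this step's correction lies inside that range. The rule to carry over: electronic barrier less 0.9 kcal/mol gives the barrier in free energy, within 0.8 kcal/mol for at least four in five counted steps. On this step the rule predicts 23.2 kcal/mol, the calculation finds 23.2 kcal/mol, 0.0 kcal/mol away, inside the margin.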